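The tert-butyl member is drawn as `CC(C)(C)/[CH:9]=[CH:8]/[CH2:4][O:3][CH:6]=[CH2:2]>>CC(C)(C)[C@H:9]([CH2:2][CH:6]=[O:3])[CH:8]=[CH2:4]`, and the acetoxy member as `CC(=O)O/[CH:9]=[CH:8]/[CH2:4][O:3][CH:6]=[CH2:2]>>CC(=O)O[C@H:9]([CH2:2][CH:6]=[O:3])[CH:8]=[CH2:4]`. The two reactions shown share their class: either one, taken from left to right as drawn, is a Claisen-type [3,3]-sigmatropic rearrangement of an allyl vinyl or allyl aryl ether, sulfide or amine.

Both reactions change bonds among the same six labelled atoms, C2, C6, O3, C4, C8 and C9, and each side of each reaction holds one open-chain molecule. On the left-hand side stands an ether: O3 links the vinyl unit C2-C6 to C4, the end of an allyl unit whose double bond is C8-C9. On the right-hand side stands an aldehyde with C6 as its carbonyl carbon, and C4 is the methylene end of a vinyl group. The right-hand side has the bond C2-C9, which the left-hand side lacks, and O3-C4 is gone. C6-O3 rises to a double bond, C4-C8 rises to a double bond, C2-C6 drops to a single bond and C8-C9 drops to a single bond. The one group that is changed is the group on C9: in the tert-butyl member a tert-butyl group, bonded through its quaternary carbon, and in the acetoxy member an acetoxy group, bonded through its ester oxygen. On each side that group sits directly on C9, an atom whose bonds change.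

The four numbers rest on the structures optimised at B3LYP-D3(BJ)/def2-SVP; only the level changes; the reaction energies stay electronic and in the gas phase; reaction energies are ranked with their signs, the more negative being the lower, and not ranked at 1.0 kcal/mol or less apart; either member's reaction energy is a difference between the reactant and the product, each at its lowest located minimum: right-hand side less left-hand side. At B3LYP-D3(BJ)/def2-SVP the tert-butyl member shows a reaction energy of -13.0 kcal/mol, the acetoxy member one of -15.6 kcal/mol; the difference comes to 2.6 kcal/mol, and the lower value belongs to the acetoxy member. The reaction energies at ωB97M-V/def2-TZVP are -14.6 kcal/mol (the tert-butyl member) and -16.8 kcal/mol (the acetoxy member): a difference of 2.2 kcal/mol, and the acetoxy member lies lower. Subtracting the tert-butyl member's reaction energy from the acetoxy member's gives the energy of a formal exchange: the acetoxy member's reaction forwards, the tert-butyl member's backwards. Between B3LYP-D3(BJ)/def2-SVP and ωB97M-V/def2-TZVP the shifts in reaction energy are -1.6 kcal/mol for the tert-butyl member, -1.2 kcal/mol for the acetoxy member; the difference was -2.6 kcal/mol and becomes -2.2 kcal/mol: a change of 0.4 kcal/mol. Within the class (1,459 counted pairs from 1,490 reactions), signs aside, the median is 1.1 kcal/mol for a reaction energy's shift and 0.7 kcal/mol for a difference's change, and 1.5 kcal/mol bounds the change in eight pairs out of ten; a lower member is named at B3LYP-D3(BJ)/def2-SVP in 1,071 pairs; at ωB97M-V/def2-TZVP that member stays lower in 929, gives way in 1, and the call is too close in 141; this pair was itself counted. In the case of one more pair from this class, take the difference at ωB97M-V/def2-TZVP to be its value at B3LYP-D3(BJ)/def2-SVP: within 1.5 kcal/mol of that value eight times out of ten; the ranking is kept in 929 of 1,071 ranked pairs; for a single reaction energy the median shift is 1.1 kcal/mol, above the difference's 0.7 kcal/mol yet under two times that; the 1.5 kcal/mol reflects how the differences scatter, not how accurate either level is. For this pair the rule is off by 0.4 kcal/mol, a miss within the 1.5 kcal/mol that covers eight pairs in ten; and the acetoxy member keeps the lower reaction energy from B3LYP-D3(BJ)/def2-SVP to ωB97M-V/def2-TZVP.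

How often such an estimate holds was counted on some computed cases of the class; for further cases it may hold less often.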